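In the ring of `O=c1o[cH:3][c:5](Cl)[cH:1][cH:2]1`, C3 is bonded to the ring oxygen and to C5, and C5 carries the chlorine. On the other side of the ring, C2 is bonded to C1 and to the carbonyl carbon. The alkyne `COC(=O)[C:7]#[C:6]C(F)(F)F` has a triple bond between C6 and C7, with the trifluoromethyl group on C6 and the ester group on C7. The reaction as drawn is `O=c1o[cH:3][c:5](Cl)[cH:1][cH:2]1.COC(=O)[C:7]#[C:6]C(F)(F)F>>COC(=O)[C:7]1=[C:6](C(F)(F)F)[C@@H:2]2C(=O)O[C@H:3]1[C:5](Cl)=[CH:1]2`. The step drawn here, read from left to right, is a Diels-Alder reaction of a 2-pyrone with an alkyne. Two bonds form, C2-C6 and C3-C7.

The forecaster reasoned that both bonds would form through a single transition state with no intermediate, so the path would run in one stage. The forecaster argued that the pyrone would be a reluctant diene, which should raise the barrier. It thought that the ester and trifluoromethyl groups would lower the acceptor orbital of the alkyne, and that this would temper that effect. On the timing, the forecaster reasoned that the ring oxygen would build the largest donor coefficient at C3 and that the chlorine on C5 would reinforce it, but the premise about the oxygen is mistaken: a π donor on C3 favours the far end of the diene, C2. From that mistaken premise, the forecaster took C2 to be the less nucleophilic end. The forecaster reasoned that C7 would pair with C3. From this, C3-C7 should change before C2-C6 along the path. The forecaster assumed that the reaction would be exothermic but not extremely so, and that the transition state would be central.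

Throughout what comes next, by bond order is meant the Wiberg bond order in the IAO basis, by charge the IAO charge. For the energies, energies are given in electronic energy at B3LYP-D3(BJ)/def2-SVP in the gas phase, unless something else is named, and a barrier is counted from the complex of the two partners. On the overall form of the path, the blind forecast that the path would run in one stage holds: the path has a single stage.

Where does the transition state lie? The transition state lies at 42% of the stretch of the path in which the bonds change. The bonds to look at are C2-C6 and C3-C7: at 42% of the stretch of the path in which the bonds change the electronic energy at B3LYP-D3(BJ)/def2-SVP in the gas phase is 19.7 kcal/mol above the complex of the two partners, with C2-C6 at 2.23 Å (bond order 0.32), C3-C7 at 2.28 Å (0.28). Do these two bonds change one after the other? The blind forecast that C3-C7 would change before C2-C6 along the path does not hold: along the path C2-C6 and C3-C7 change together. C2-C6 is half changed at 54% of the stretch of the path in which the bonds change, and C3-C7 is half changed at 56% of that stretch.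

How far have the bond changes come at the saddle point? The blind forecast that the transition state would be central does not hold: judged by how far the bond changes have come at the transition state, 30% on average (under 40% early, over 60% late), the transition state is early; the per cent of the stretch says where it lies on the way, which is another measure.

How high is the climb to that point? The calculation gives a barrier in electronic energy above the complex of the two partners at ωB97M-V/def2-TZVP//B3LYP-D3(BJ)/def2-SVP in the gas phase that comes to 21.4 kcal/mol. The path itself carries a barrier in electronic energy above the complex of the two partners at B3LYP-D3(BJ)/def2-SVP in the gas phase that comes to 19.7 kcal/mol. The blind forecast of 22.0 kcal/mol for the barrier in electronic energy above the complex of the two partners at B3LYP-D3(BJ)/def2-SVP in the gas phase lies 2.3 kcal/mol over the calculated value.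

Then look again at C2-C6 and C3-C7: at 96% of the stretch of the path in which the bonds change the electronic energy at B3LYP-D3(BJ)/def2-SVP in the gas phase is 18.4 kcal/mol below the complex of the two partners, with C2-C6 at 1.61 Å (bond order 0.92), C3-C7 at 1.60 Å (0.92). The point at 96% of that stretch is not the path's end: its energy stands 19.8 kcal/mol above the minimum at the product end of the path. The computed path carries a reaction energy in electronic energy between the minima at the two ends of the path at B3LYP-D3(BJ)/def2-SVP in the gas phase that comes to -38.2 kcal/mol.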